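Which groups sit on or next to the reacting atoms of `Clc1cccc([C:8]#[N+:4][CH-:1][C:5]2=[C:9]([CH3:7])CCC2)c1>>Clc1cccc(/[CH:8]=[N:4]/[CH:1]=[C:5]2/CCC[C:9]2=[CH2:7])c1`? On the left, C8 carries a chlorophenyl ring, with the chlorine meta to the point of attachment, and a triple bond joins C8 to N4, which bears the formal positive charge. C1 bears one hydrogen and the formal negative charge. C7 is a methyl group standing on C9. C9 and C5 are doubly bonded members of a five-membered carbon ring, and C5 carries C1. The chain C7, C9, C5, C1, N4, C8 has six atoms, with C7 and C8 as its ends.

As drawn, from left to right, this step is a [1,6] shift of hydrogen from a methyl group, cis to the dipole on the far carbon of the vinyl group, to the nitrile carbon of a C-vinyl nitrile ylide, giving a 2-azatriene.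

What stands on the right? This molecule carries no formal charges. Its five-membered ring bears two exocyclic double bonds on neighbouring ring atoms: a methylene end, C7, on C9, and C1 on C5. C8 now bears a hydrogen, and a double bond links it to N4.

Which bonds are new and which are gone? The C8-H7 bond forms and the C7-H7 bond breaks. C7 holds three hydrogens on the left and two on the right, while C8 holds none on the left and one on the right.

What happens to the drawn bonds along the chain? C7-C9 rises to a double bond. C9-C5 drops to a single bond. C5-C1 rises to a double bond. The carbon-nitrogen triple bond of the left side is drawn as a double bond on the right.

Energies, geometries and harmonic frequencies alike come from B3LYP-D3(BJ)/def2-SVP, gas phase; in this class one molecule becomes another; the two reaction energies told here are taken between the reactant and the product, each at its lowest located minimum, as the product side's energy less the reactant side's; 298.15 K, every species an ideal gas at 1 atm; the entropy term means minus the temperature times the entropy of the product side less that of the reactant side, so lost entropy shows as a plus. The correction of this step is +2.0 kcal/mol: its reaction energy is -22.2 kcal/mol in electronic energy and -20.2 kcal/mol in free energy. The number of molecules stays the same, so translation and nearly all rotation carry over: the entropy term alone comes to +1.6 kcal/mol; the rest of the correction, +0.4 kcal/mol, is zero-point energy and thermal enthalpy. Over 17,607 computed steps of every class in which one molecule becomes another (up to 26 non-hydrogen atoms), the corrections have their median at +0.1 kcal/mol; -1.6 kcal/mol to +3.1 kcal/mol holds four in five; where no class is known, the rule by the count of molecules adds nothing to the electronic reaction energy; keep a margin of 3.0 kcal/mol. Taken by itself, this class has 166 counted steps with a median correction of +2.2 kcal/mol, and +1.3 kcal/mol to +3.2 kcal/mol holds four in five; this step's own correction lies inside that range. With the class known, add 2.2 kcal/mol to a further step's electronic reaction energy to get the one in free energy, with a margin of 1.0 kcal/mol, and at least four in five of the counted corrections lie that near the median; a margin here is on the correction alone, not on the reaction energy's own accuracy. Worked on this step, the rule by the count of molecules keeps -22.2 kcal/mol; the calculation has -20.2 kcal/mol; the two lie 2.0 kcal/mol apart, inside the count's margin of 3.0 kcal/mol. The class's rule, worked likewise: -22.2 kcal/mol plus 2.2 kcal/mol gives -20.0 kcal/mol, and that lies 0.2 kcal/mol from the computed -20.2 kcal/mol, inside the class's margin of 1.0 kcal/mol; of the two the class's rule lands nearer.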